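I start from the drawing: `C[C:4](C)(c1cccc([N+](=O)[O-])c1)[C:8](=[O:7])[N-:9][Br:5]>>C[C:4](C)(c1cccc([N+](=O)[O-])c1)[N:9]=[C:8]=[O:7].[Br-:5]`

C4 is the carbon that carries the groups. Two methyl groups sit on it, along with a benzene ring bearing a nitro group, and C8. That makes four bonds on C4, with no hydrogen among them. C8 is a carbonyl carbon: O7 is double-bonded to it, and N9 is its other neighbour. N9 holds the negative charge and is also bonded to Br5. On the right I find a new chain, with C4 joined to N9, N9 joined to C8 and C8 joined to O7. Beside it stands a free bromide ion with the negative charge.

The step drawn here, read from left to right, is a Hofmann rearrangement of an N-haloamide anion to an isocyanate and a halide ion.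

Now I list what must happen. C4-N9 forms. C4-C8 breaks. N9-Br5 breaks. C8-N9 rises to a double bond. So one bond forms and two break, and C4 trades C8 for N9 as its neighbour. The methyl groups and the ring stay on C4. That much is drawing. The rest I have to take from the calculation.

I will follow the bonds by length and bond order. By bond order is meant the Wiberg bond order in the IAO basis, by charge the IAO charge. Energies come next. The setting, unless another is named: electronic energy, B3LYP-D3(BJ)/ma-def2-SVP (with p functions on hydrogen), a conductor-like polarizable continuum model of water, with a barrier measured from the minimum at the reactant end of the path; the geometries were optimised in that medium too.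

Where does the transition state lie? 32% of the stretch of the path in which the bonds change lies before the transition state. And judged by the bonds themselves? Judged by how far the bond changes have come at the transition state, 43% on average (under 40% early, over 60% late), the transition state is central; the per cent of the stretch says where it lies on the way, which is another measure. How high does it stand? The calculation finds a barrier of 15.1 kcal/mol at B3LYP-D3(BJ)/ma-def2-SVP (with p functions on hydrogen) in a conductor-like polarizable continuum model of water, in electronic energy, above the minimum at the reactant end of the path. Right beside it, the calculation has a barrier of 21.1 kcal/mol at ωB97M-V/def2-TZVP//B3LYP-D3(BJ)/ma-def2-SVP (with p functions on hydrogen) in a conductor-like polarizable continuum model of water, in electronic energy, above the minimum at the reactant end of the path.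

Do the bonds change together or one after the other? Along the path N9-Br5 changes before C4-N9, and along the path C4-C8 changes before C4-N9. Along the path the bonds change in one stage. Which bonds stand further on than C4-N9 at the transition state? C4-C8 is further along than C4-N9 at the transition state, and at the transition state, C4-N9 is less advanced than N9-Br5.

N9 is the atom I watch now, with its bonds to C4 and Br5. 51% into the stretch of the path in which the bonds change, the electronic energy at B3LYP-D3(BJ)/ma-def2-SVP (with p functions on hydrogen) in a conductor-like polarizable continuum model of water stands at 6.4 kcal/mol above the minimum at the reactant end of the path; C4-N9 is 2.12 Å long (bond order 0.38), C4-C8 is 2.14 Å long (0.18), N9-Br5 is 2.73 Å long (0.06).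

C4 is next, with its bond to N9. 98% into that stretch the energy stands at -26.8 kcal/mol; C4-N9 is 1.53 Å long (bond order 0.84), C4-C8 is 2.23 Å long (0.04), N9-Br5 is 3.22 Å long (0.01).

The point at 98% of that stretch is not the path's end: its energy stands 18.8 kcal/mol above the minimum at the product end of the path. For the whole step the calculation gives a reaction energy of -45.6 kcal/mol at B3LYP-D3(BJ)/ma-def2-SVP (with p functions on hydrogen) in a conductor-like polarizable continuum model of water, in electronic energy, between the minima at the two ends of the path.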